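`Nc1ccc([c:4]c1N(C[CH:8]=[CH2:5])C(=O)c1cccnc1)-c1ccc(cc1)F`

How near do C4 and C5 stand at the transition state of this step, and how high does the barrier lie?

The step as drawn: `Nc1ccc([c:4]c1N(C[CH:8]=[CH2:5])C(=O)c1cccnc1)-c1ccc(cc1)F>>O=C(c1cnccc1)N1C[CH:8][CH2:5][c:4]2c(-c3ccc(F)cc3)ccc(N)c21`

In kind, the step is an attack of an aryl radical on an allyl group that closes a six-membered ring.

Which bonds change? One bond forms, C5-C4, and C5-C8 turns into a single bond. In the reactant, C4 is a carbon of the central benzene ring that carries no hydrogen, and C5 is the terminal methylene carbon of the allyl group. In the product, C8 carries one hydrogen and the unpaired electron, inside the new ring.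

What sits next to the reacting atoms? On one side of C4 stands the carbon bearing the fluorophenyl group, on the other the carbon bearing the amide nitrogen. That nitrogen also holds the allyl group and the pyridine carbonyl group, so the tether between C4 and C5 runs through it.

How far apart are the two carbons at the transition state? The optimised structure has a C5-C4 distance of 2.31 Å in the transition structure, beside C5-C4 at 1.52 Å in the path's last minimum.

And the double bond C5-C8, how far has it stretched? The calculation shows C5-C8 measuring 1.32 Å at the reactant end of the path, a C5-C8 distance of 1.35 Å at the transition state and a C5-C8 distance of 1.49 Å at the path's end.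

How high is the climb to this saddle point, and where does the step finish? For the energies, the zero is the minimum at the start of the path, in gas-phase electronic energy. Behind both energies and geometries stands a neural network potential, OrbMol v2. The climb comes out as a barrier of 4.7 kcal/mol. The balance of the step is a reaction energy of -37.9 kcal/mol, from the first minimum to the last. The barrier rests on a single starting conformer. The potential imitates ωB97M-V/def2-TZVPD.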